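Drawn with labels, the methyl member is `C[C:2]1=[CH:7][CH:8]=[CH:5]C1.c1coc(C[CH:3]=[O:4])n1>>C[C@:2]12C[C@H:5]([CH:8]=[CH:7]1)[C@@H:3](Cc1ncco1)[O:4]2`. The five-membered ring carries its methyl group on C2, and C2 is one end of the diene. The other end, C5, carries hydrogen and is joined to the ring's methylene carbon. The aldehyde partner `[O:4]=[CH:3]Cc1ncco1` has hydrogen and a methylene link to the oxazole ring on its carbon C3, and O4 is bonded to C3 alone.

Two bonds form: C5-C3 and C2-O4. The reacting atoms form a ring of six atoms, exo in both members. C3-O4, C2-C7 and C5-C8 drop to single bonds, and C8-C7 rises to a double bond.

The chloro member has the same aldehyde and one change: chlorine replaces the methyl group on C2, as in `Cl[C:2]1=[CH:7][CH:8]=[CH:5]C1`. The changed group stands on an atom that gains a bond, C2-O4. C5-C3 forms at the other end of the diene.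

How high is the barrier in each member? Unless something else is named, an energy here is an electronic energy at ωB97M-V/def2-TZVP on geometries from B3LYP-D3(BJ)/def2-SVP in the gas phase and a barrier is counted from the separated molecules. In the calculation, from the methyl member to the chloro member the barrier in electronic energy above the separated molecules at ωB97M-V/def2-TZVP//B3LYP-D3(BJ)/def2-SVP in the gas phase goes up by 1.2 kcal/mol, from 17.4 kcal/mol to 18.6 kcal/mol.

The transition states come next. By bond order is meant the Wiberg bond order in the IAO basis, by charge the IAO charge, at B3LYP-D3(BJ)/def2-SVP. The bond on the changed atom is C2-O4, and C5-C3 forms in the same step. Which of the two has come further in each member? C5-C3 is further along than C2-O4 at the transition state of the methyl member, and at the transition state of the chloro member, C5-C3 is further along than C2-O4.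

How do the two members compare, bond by bond and atom by atom? The two members are about the same in the share of its change in bond order that C5-C3 has made, the share of its change in bond order that C2-O4 has made, the charge on C5, the charge on C3 and the charge on O4, all at the transition state.

Where on the path does each transition state stand? The transition state is central in both members.

One reacting atom remains: C2, which holds the changed group. What charge sits on it in each member? The calculation finds that the charge on C2 at the transition state of the methyl member, 0.17 e, is more positive than that at the transition state of the chloro member, 0.10 e.

Where does the step end? Each member closes to a bicyclic product, `C[C@@:2]12[CH:7]=[CH:8][C@@H:5](C1)[C@@H:3](Cc1ncco1)[O:4]2` for the methyl member and `Cl[C@:2]12[CH:7]=[CH:8][C@H:5](C1)[C@H:3](Cc1ncco1)[O:4]2` for the chloro member, with C2 now bonded to O4 and C5 bonded to C3. By the computed energies, the reaction energy in electronic energy between the separate, relaxed molecules of the two sides at ωB97M-V/def2-TZVP//B3LYP-D3(BJ)/def2-SVP in the gas phase for the methyl member, -16.1 kcal/mol, and that for the chloro member, -15.2 kcal/mol, are about the same.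

What do the two barriers come to at the level used for the geometries? In that calculation, the barrier in electronic energy above the separated molecules at B3LYP-D3(BJ)/def2-SVP in the gas phase for the chloro member, 14.8 kcal/mol, is higher than that for the methyl member, 12.9 kcal/mol.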